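I start with the drawing: `C1CC([C:8](=[CH2:9])[CH2:1][N:3]=[N+:2]=[N-:6])C1>>C1CC([C:8]([CH2:9][N:6]=[N+:2]=[N-:3])=[CH2:1])C1`. On the left, C8 carries the ring. That ring is a cyclobutane with four carbons. C8 also has a double bond to C9, a methylene end. Its single bond goes to C1, a second methylene carbon. C1 holds the azide through N3. The azide runs N3, N2, N6, with the formal plus charge on N2 and the formal minus charge on N6. On the right, the azide hangs on C9 through N6. The formal minus charge now stands on N3, and N2 keeps the formal plus charge. C8 still carries the same ring, and its double bond now goes to C1.

I list the changes the drawing demands. N6-C9 forms. N3-C1 breaks. C1-C8 rises to a double bond. C8-C9 drops to a single bond. N2 stays the middle nitrogen of the azide on both sides. I commit to that list.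

The step drawn here, read from left to right, is a [3,3]-sigmatropic shift of an allylic azide (Winstein rearrangement). The molecules on the two sides of this step are the same, though atoms have changed places: the step is degenerate.

Now I walk the path from the reactant end. I need two conventions for that. The bond orders are of Wiberg's kind, in the IAO basis. Unless something else is named, an energy here is an electronic energy at B3LYP-D3(BJ)/def2-SVP in the gas phase and a barrier is counted from the minimum at the reactant end of the path.

I keep my eyes on N6 and C9, and on N3 and C1: once 4% of the stretch of the path in which the bonds change lies behind, the electronic energy at B3LYP-D3(BJ)/def2-SVP in the gas phase has come to 9.9 kcal/mol above the minimum at the reactant end of the path; N6-C9 measures 2.64 Å (bond order 0.05), N3-C1 measures 1.54 Å (0.88).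

Where does the transition state lie? The transition state lies at 50% of the stretch of the path in which the bonds change.

What do N6-C9 and N3-C1 look like at that point? Once 50% of the stretch of the path in which the bonds change lies behind, the electronic energy at B3LYP-D3(BJ)/def2-SVP in the gas phase has come to 25.8 kcal/mol above the minimum at the reactant end of the path; N6-C9 measures 2.08 Å (bond order 0.38), N3-C1 measures 2.07 Å (0.39).

How high is that saddle point? The calculation puts it at a barrier of 25.8 kcal/mol above the minimum at the reactant end of the path, in electronic energy at B3LYP-D3(BJ)/def2-SVP in the gas phase. Beside it stands a barrier of 28.0 kcal/mol above the minimum at the reactant end of the path, in electronic energy at ωB97M-V/def2-TZVP//B3LYP-D3(BJ)/def2-SVP in the gas phase.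

How far have the two bonds come on average at the transition state? At the transition state the two forming and breaking bonds stand, on average, at 50% of their change in bond order; under 40% counts as early and over 60% as late, so it is central; the per cent of the stretch measures something else, the place on the way. Along the path the bonds change in one stage.

I go back to N6-C9 and N3-C1, now on the other side of the saddle point: once 76% of the stretch of the path in which the bonds change lies behind, the electronic energy at B3LYP-D3(BJ)/def2-SVP in the gas phase has come to 18.4 kcal/mol above the minimum at the reactant end of the path; N6-C9 measures 1.73 Å (bond order 0.72), N3-C1 measures 2.35 Å (0.14).

The path goes on beyond the point at 76% of that stretch: the energy there is still 17.7 kcal/mol above the minimum at the product end of the path. The computed step comes with a 0.7 kcal/mol reaction energy between the minima at the two ends of the path, in electronic energy at B3LYP-D3(BJ)/def2-SVP in the gas phase.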